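`N#C[C:4](=O)[CH2:7][C:1]#[CH:9]`

Four atoms make the ring at the saddle point: C4, C7, C1 and C9. Notes to self on how I get there from the drawn structures.

Start with `N#C[C:4](=O)[CH2:7][C:1]#[CH:9]`. C4 is the carbonyl carbon; it carries the cyano group on one side and the methylene carbon C7 on the other. C7 is joined to C1, and C1 is triply bonded to the terminal carbon C9, which holds one hydrogen. The product is `N#C[C:4](=O)[CH:9]=[C:1]=[CH2:7]`. Here C4 is attached to C9, and C7 has become a free methylene end. So the acyl group walks from one end of the three-carbon unit to the other end. In bond terms: C4-C9 forms and C4-C7 breaks. In the same step C7-C1 rises to a double bond. The triple bond C1-C9 drops to a double bond. That leaves C1 as the middle carbon of the allene. C4 has to be in touch with both C7 and C9 while it moves, and C7 and C9 are bridged by C1, which closes the ring named above. No hydrogen changes its place.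

Questions to carry forward. How high is the barrier for this shift of the acyl group? How much does the number depend on the level that is named with it? What is the energy difference between the two ends of the path?

Convention, stated once before any energy: barriers are counted from the minimum at the reactant end of the path; unless something else is named they are given in electronic energy, in the gas phase, at B3LYP-D3(BJ)/def2-SVP.

On its own geometries the step has a barrier of 58.8 kcal/mol in electronic energy above the minimum at the reactant end of the path at B3LYP-D3(BJ)/def2-SVP in the gas phase. For the two ends, the same calculation yields a reaction energy of -11.4 kcal/mol in electronic energy between the minima at the two ends of the path at B3LYP-D3(BJ)/def2-SVP in the gas phase.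

Now the single points, beginning with the level whose name stands nearest. There I note a barrier of 59.8 kcal/mol in electronic energy above the minimum at the reactant end of the path at B3LYP/def2-SVP//B3LYP-D3(BJ)/def2-SVP in the gas phase. As a shift: set against B3LYP-D3(BJ)/def2-SVP, B3LYP/def2-SVP//B3LYP-D3(BJ)/def2-SVP raises the barrier, counted from the minimum at the reactant end of the path, by 1.1 kcal/mol, both in electronic energy in the gas phase. Its value for the two minima is a reaction energy of -11.4 kcal/mol in electronic energy between the minima at the two ends of the path at B3LYP/def2-SVP//B3LYP-D3(BJ)/def2-SVP in the gas phase.

Then the remaining level, new name and new basis set alike, with a barrier of 61.0 kcal/mol in electronic energy above the minimum at the reactant end of the path at M06-2X/def2-TZVP//B3LYP-D3(BJ)/def2-SVP in the gas phase. For the ends of the path it has a reaction energy of -7.6 kcal/mol in electronic energy between the minima at the two ends of the path at M06-2X/def2-TZVP//B3LYP-D3(BJ)/def2-SVP in the gas phase. As a shift: set against B3LYP-D3(BJ)/def2-SVP, M06-2X/def2-TZVP//B3LYP-D3(BJ)/def2-SVP raises the barrier, counted from the minimum at the reactant end of the path, by 2.2 kcal/mol, both in electronic energy in the gas phase.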